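In the reaction `COC[C:2]1=[CH:8][C@H:3](c2ccccc2)[N:4]=[N:6][CH2:1]1>>COC[C:2](/[CH:8]=[CH:3]\c1ccccc1)=[CH2:1].[N:4]#[N:6]`, a phenyl group sits on C3 and a methoxymethyl group on C2, while C1 is a methylene carbon and C8 bears one hydrogen.

As drawn, from left to right, this step is a retro-Diels-Alder loss of dinitrogen from a 3,6-dihydropyridazine to a diene.

The reactant `COC[C:2]1=[CH:8][C@H:3](c2ccccc2)[N:4]=[N:6][CH2:1]1` holds a six-membered ring of C1, C2, C8, C3, N4 and N6. Within this ring, N4 and N6 are joined by a double bond, and so are C2 and C8. C3 is a stereocentre: it carries one hydrogen and is bonded to N4 and C8. C1 is bonded to N6 and C2. The methoxymethyl group is attached through its own methylene carbon, which is joined to C2 and to the ether oxygen, and that oxygen carries a methyl group.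

The C3-N4 and C1-N6 bonds break, which opens the ring. The N6-N4 bond rises to a triple bond, and these two nitrogen atoms leave as the dinitrogen molecule `N#N`. The C3-C8 bond rises to a double bond, the C2-C1 bond rises to a double bond, and the C8-C2 bond drops to a single bond. The diene `[CH2:1]=[C:2](/[CH:8]=[CH:3]\c1ccccc1)COC` has C1, C2, C8 and C3 in an open chain, with C1 as a terminal methylene. C2 and the phenyl group stand cis across the C3-C8 double bond, and the stereocentre at C3 of the reactant is gone.

As its zero a barrier has the reactant at its lowest located minimum; the barriers told here are electronic energies, all at B3LYP-D3(BJ)/def2-SVP; a solvent model enters by single points alone, on the geometries optimised in the gas phase. The barrier of this step is 8.9 kcal/mol in the gas phase, 10.4 kcal/mol in a conductor-like polarizable continuum model of toluene, a shift of +1.5 kcal/mol with the change of medium. With 345 steps of this class counted, eight of ten shifts lie from +0.5 kcal/mol to +1.2 kcal/mol, around a median of +1.0 kcal/mol; this step, itself counted, lies above that span. Turning to a further step of this class, its barrier in the gas phase plus 1.0 kcal/mol stands for the one in the conductor-like model of toluene; the margin that goes with the estimate is 0.5 kcal/mol (so far does the span reach from its median); no error of a continuum model is in that margin, only the spread of the shift. Carried out on this step, the rule gives 8.9 kcal/mol plus 1.0 kcal/mol, that is 9.9 kcal/mol, while the conductor-like model of toluene gives 10.4 kcal/mol; the gap, 0.5 kcal/mol, lies inside the margin; the barrier in the gas phase, left as it is, lies 1.5 kcal/mol from the value computed in the conductor-like model of toluene; the margin goes by the span's longer side, so a step past the end that lies nearer the median may still be inside it.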